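A: The forecaster saw the structures, the two bonds that change and what was asked. It saw no number of the calculation.

B: Then show me what it saw.

A: The step as drawn is `C1CN(C)CCN1c1nc(N)c(C(N=C(N)N)=O)n[c:9]1[Cl:1].C[NH:8]C>>C1CN(CCN1C)c1nc(N)c(n[c:9]1[NH+:8](C)C)C(N=C(N)N)=O.[Cl-:1]`.

What happens here is an attack by a neutral amine at a heteroaryl carbon that bears chlorine.

B: Read the drawing for me.

A: In the substrate C9 bears Cl1, and in the dimethylamine N8 bears one hydrogen. C9-N8 forms and C9-Cl1 breaks. The product side shows a cationic N8 that keeps its hydrogen, beside a chloride ion.

B: What did the forecaster make of those charges?

A: The forecaster reasoned that two neutral molecules give an ammonium centre and a chloride ion. It expected this growing charge separation in the gas phase to be the main source of the barrier.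

B: And the ring?

A: The forecaster thought that the ring nitrogen next to C9 would help by accepting negative charge. It reasoned that the piperazinyl nitrogen and the amino group would feed electron density toward the attacked carbon. The forecaster judged the ring to be only moderately activated.

B: What transition state did it picture?

A: The forecaster reasoned that a stable addition intermediate was unlikely in the gas phase. It expected a single concerted transition state with a compact and fairly late geometry. It expected the hydrogen on N8 to lean toward the departing chloride. The forming bond should be somewhat longer than a finished bond, and the breaking bond should be clearly stretched. It also reasoned that bringing two molecules together would add a free energy cost to the electronic barrier.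

B: Now the calculation. What stands behind its energies?

A: Counting starts at the isolated molecules, in gas-phase free energy (298 K and 1 atm, low modes after Grimme). The origin of both geometries and energies is the neural network potential OrbMol v2.

B: How high is the step?

A: The calculation returns a barrier that comes to 39.8 kcal/mol. The blind forecast of 42.0 kcal/mol for the barrier turned out 2.2 kcal/mol too high. The path started from one starting conformer.

B: How far have the two bonds changed at the transition state?

A: GFN2-xTB gave the Wiberg bond orders and the charges. The computed structure has a bond order of 0.41 for C9-N8 in the transition structure and a bond order of 0.59 for C9-Cl1.

B: What are the distances for the forming bond?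

A: The product side has C9-N8 measuring 1.48 Å at the path's product end. The saddle point has C9-N8 of length 1.91 Å at the transition state. The forecast of 1.72 Å for C9-N8 came out 0.19 Å too short.

B: And for the breaking bond?

A: The substrate has C9-Cl1 at 1.75 Å in the path's first minimum. The saddle point shows C9-Cl1 at 2.05 Å in the transition structure. The guess of 2.30 Å for C9-Cl1 turned out 0.25 Å too long. The potential stands in for ωB97M-V/def2-TZVPD. To agree with DFT on like steps, the energy of the saddle point was lowered by three tenths of a kcal/mol.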